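`[BH3-:5][NH3+:7].C[C:9](C)=[N:1]c1ccco1`

Two methyl groups sit on C9 of the imine `C[C:9](C)=[N:1]c1ccco1`, and a furan ring sits on N1, bonded through the ring carbon next to the ring oxygen. C9 and N1 are joined by a double bond. The amine borane `[BH3-:5][NH3+:7]` has B5 bonded to N7, with three hydrogens on each atom, H5 among those on B5 and H7 among those on N7. As drawn, N7 bears a formal plus charge and B5 a formal minus charge. Drawn in full, the step is `[BH3-:5][NH3+:7].C[C:9](C)=[N:1]c1ccco1>>[BH2:5][NH2:7].C[CH:9](C)[NH:1]c1ccco1`. As drawn, from left to right, this step is a transfer of two hydrogens from an amine borane to an imine. On the product side H7 has left N7 and sits on N1: the H7-N1 bond is new, and the H7-N7 bond is gone. H5 has left B5 and sits on C9: the H5-C9 bond is new, and the B5-H5 bond is gone. C9-N1 drops to a single bond. One product is the amine `C[CH:9](C)[NH:1]c1ccco1`, where N1 has three single bonds, to C9, the former H7 and the ring, and C9 has four. The other is `[BH2:5][NH2:7]`, with two hydrogens on each of B5 and N7 and no formal charge on either. The geometries come from B3LYP-D3(BJ)/def2-SVP and stay the same at both levels; the energies are electronic, in the gas phase; each reaction energy is taken between the separate, relaxed molecules of the two sides. This step's reaction energy is -28.6 kcal/mol at M06-2X/def2-TZVP and -28.2 kcal/mol at ωB97M-V/def2-TZVP; the shift is +0.4 kcal/mol. Among the 127 steps counted for this class, shifts run from +0.8 kcal/mol to +1.6 kcal/mol in eight cases of ten, with a median of +1.2 kcal/mol; this step is among those counted and lies under that span. Given a further step of the class, its reaction energy at M06-2X/def2-TZVP plus 1.2 kcal/mol stands for the one at ωB97M-V/def2-TZVP, with a margin of 0.4 kcal/mol (how far the span above reaches from its median); what the margin covers is the shift's spread among the counted steps, not the error of either level. For this step the rule yields -28.6 kcal/mol plus 1.2 kcal/mol, that is -27.4 kcal/mol, against -28.2 kcal/mol at ωB97M-V/def2-TZVP; the difference, 0.8 kcal/mol, is outside the margin.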